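Student: The same ketenimine aldehyde gives two imine products that look almost alike, so what separates the two channels, and how high does each barrier stand?

Tutor: Look at the drawn reactant, `CC(C)[C:5](=[C:3]=N)[CH2:4][CH:9]=O`. C5 carries an isopropyl group, the methylene carbon C4, and a double bond to C3. C3 in turn is doubly bonded to a nitrogen that bears one hydrogen. C4 holds the formyl carbon C9. Now set the products beside it. In both, C3-C9 forms and C9-C4 breaks. C5-C4 rises to a double bond, and C3-C5 drops to a single bond. The reacting atoms C3, C5, C4 and C9 make a ring of four atoms at the saddle point. Channel 2 gives `[H]/N=C(\C=O)C(=C)C(C)C` and channel 1 gives `[H]/N=C(/C=O)C(=C)C(C)C`. The bonds are the same; the products differ only in the side of the carbon-nitrogen double bond on which the hydrogen of nitrogen stands.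

From the structures alone, a forecaster reasoned that this hydrogen would have to tilt to one side as the formyl group shifts. It thought that a tilt away from the formyl group would keep the hydrogen clear of the reacting bonds, and that the lone pair of nitrogen would then point at C9 and stabilise it. It argued that the opposite tilt would place the hydrogen among the reacting atoms, and that a contact with the carbonyl oxygen could only partly make up for this. The forecaster expected that channel 1 would have the lower barrier. It expected the difference to be limited, since only one hydrogen would be placed differently.

Now the saddle points themselves. In channel 2, C3-C9 at the transition state of channel 2, 1.82 Å, is shorter than C9-C4, 1.89 Å. In channel 1, C3-C9 at the transition state of channel 1, 1.84 Å, is shorter than C9-C4, 1.91 Å. Side by side, the two channels are about the same in the C3-C9 distance, the C9-C4 distance, the charge on C4 and the charge on C3, all at the transition state. On the position of the saddle point, the transition state is central in both channels. For the migrating carbon a convention is needed: charges are IAO charges and bond orders are Wiberg bond orders in the IAO basis, at B3LYP-D3(BJ)/def2-SVP on the data set's geometries. The calculation gives a charge of 0.20 e on C9 at the transition state of channel 2 and a charge of 0.22 e on C9 at the transition state of channel 1.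

For the energies, the level is B3LYP-D3/TZVP in the gas phase and the energies are given in electronic energy, unless something else is named; a barrier is counted from the reactant as the data set optimised it on its own. The energies are the RGD1 data set's own, at B3LYP-D3/TZVP; the set assigned each saddle point to its reaction with a trained classifier and reports no path followed from any of them at a DFT level; bond orders and charges are ours, at B3LYP-D3(BJ)/def2-SVP on the data set's geometries. On the two product sides, the calculation finds that the reaction energy in electronic energy at B3LYP-D3/TZVP in the gas phase (between the molecules of the two sides, each as the data set optimised it on its own) on channel 1, -5.1 kcal/mol, and that on channel 2, -5.1 kcal/mol, are about the same.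

On the question of which barrier stands where: the blind forecast that channel 1 would have the lower barrier does not hold: the barrier in electronic energy at B3LYP-D3/TZVP in the gas phase (above the reactant as the data set optimised it on its own) on channel 1, 66.9 kcal/mol, is higher than that on channel 2, 62.8 kcal/mol. As the calculation has it, the barrier in electronic energy at B3LYP-D3/TZVP in the gas phase (above the reactant as the data set optimised it on its own) of channel 2 lies 4.1 kcal/mol below that of channel 1. The verdict reads that channel 2 is favoured over channel 1, of the channels that the data set holds from this reactant. On the size of the gap: the blind forecast of 2.0 kcal/mol for the gap by which channel 1 would lie below the other, both barriers taken in electronic energy at B3LYP-D3/TZVP in the gas phase (above the reactant as the data set optimised it on its own), came out 6.1 kcal/mol too large.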